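How high is the barrier of the step `C[C@@:5]1([CH:3]=O)[CH:1]=[CH:2][CH:7]=[C:8]1C(F)F>>C[C:5]1=[CH:1][CH:2]=[CH:7][C@:8]1(C(F)F)[CH:3]=O`, and from which zero and at which level is the number quoted?

C5 carries a methyl group and the formyl group, whose carbon is C3, and it is joined in the ring to C1 and C8. C8, the neighbour of C5, carries the difluoromethyl group and shares a ring double bond with C7. The other ring double bond joins C1 and C2. On the product side, C8 carries both the formyl group and the difluoromethyl group, and C5 keeps its methyl group and shares a ring double bond with C1. Comparing the two sides, C3-C8 forms and C3-C5 breaks. The ring bonds change with them: C5-C1 rises to a double bond and C7-C2 rises to a double bond. C8-C7 drops to a single bond, and so does C2-C1. The step drawn here, read from left to right, is a [1,5]-sigmatropic shift of an acyl group around a cyclopentadiene ring.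

One saddle point can carry several correct numbers, so the answer has to name what each one means. How high does the saddle point lie, from which minimum is it counted, and what do other levels make of the same geometries?

Barriers are counted from the reactant at its lowest located minimum; unless something else is named they are given in electronic energy, in the gas phase, at ωB97M-V/def2-TZVP//B3LYP-D3(BJ)/def2-SVP. On that count the step has a barrier in electronic energy above the reactant at its lowest located minimum at ωB97M-V/def2-TZVP//B3LYP-D3(BJ)/def2-SVP in the gas phase that comes to 14.3 kcal/mol.

The path has a starting point of its own at its reactant end. For that zero the calculation finds a barrier in electronic energy above the minimum at the reactant end of the path at ωB97M-V/def2-TZVP//B3LYP-D3(BJ)/def2-SVP in the gas phase that comes to 13.8 kcal/mol.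

Now the level of theory, with the geometries left as they are. The barrier in electronic energy above the reactant at its lowest located minimum in the gas phase, always with the saddle point and the minima on both sides as optimised at B3LYP-D3(BJ)/def2-SVP, comes to 13.8 kcal/mol at B3LYP-D3(BJ)/def2-SVP, 13.8 kcal/mol at B3LYP-D3(BJ)/6-31G(d), 10.5 kcal/mol at PBE0-D3(BJ)/def2-TZVP and 14.3 kcal/mol at ωB97M-V/def2-TZVP. Each of these can also be set against the level on which the geometries were optimised. Going from B3LYP-D3(BJ)/def2-SVP to B3LYP-D3(BJ)/6-31G(d)//B3LYP-D3(BJ)/def2-SVP, in electronic energy in the gas phase, moves the barrier, counted from the reactant at its lowest located minimum, by 0.0 kcal/mol, which counts as about the same. In the second comparison, going from B3LYP-D3(BJ)/def2-SVP to PBE0-D3(BJ)/def2-TZVP//B3LYP-D3(BJ)/def2-SVP, in electronic energy in the gas phase, lowers the barrier, counted from the reactant at its lowest located minimum, by 3.3 kcal/mol.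

Where does the step lead? The step shows a -1.3 kcal/mol reaction energy in electronic energy between the minima at the two ends of the path at B3LYP-D3(BJ)/def2-SVP in the gas phase. The path ends with a -1.1 kcal/mol reaction energy in electronic energy between the minima at the two ends of the path at ωB97M-V/def2-TZVP//B3LYP-D3(BJ)/def2-SVP in the gas phase.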